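Question: for the addition of `[CH:4]#[N+:6][O-:5]` to one vinyl group of `C=CC(=O)[CH:3]=[CH2:1]`, follow the reaction along its computed path and say where the transition state lies, in what order the two new bonds change, and how high the barrier is.

The reacting atoms make up a ring of five at the transition state: C1, C3, O5, N6 and C4. Three of them come from the one partner, `[CH:4]#[N+:6][O-:5]`, in which C4 is triply bonded to N6 and N6 carries O5; as drawn, N6 has a formal positive charge and O5 a formal negative one. The other two come from the dienone, `C=CC(=O)[CH:3]=[CH2:1]`, where C3 is the alkene carbon attached to the carbonyl group and C1 is the methylene end. The second vinyl group on the carbonyl carbon appears unchanged in the product `C=CC(=O)[C@H:3]1[O:5][N:6]=[CH:4][CH2:1]1`. At the transition state the carbonyl group is s-cis to the reacting C1-C3 double bond.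

Reading reactants against product gives the list of changes. C4-C1 forms and O5-C3 forms, and these two bonds close the ring. C4-N6 drops to a double bond. C1-C3 drops to a single bond. N6-O5 is drawn single on both sides. In the product, O5 sits on the carbon next to the carbonyl group, and C4 is joined to the former methylene end.

Three things are open. Where on the path does the energy maximum stand? Do the two new bonds change side by side, or one after the other? How high is the climb?

Two conventions are needed for the walk along the path. For the energies, barriers are counted from the complex of the two partners; unless something else is named they are given in electronic energy, in the gas phase, at B3LYP-D3(BJ)/def2-SVP. For the bonds, bond orders are Wiberg bond orders in the IAO basis and charges are IAO charges.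

Begin at the reactant end and look at the two gaps that have to close, the one between the two carbons and the one between oxygen and carbon. In the calculation, 1% into the stretch of the path in which the bonds change, the electronic energy at B3LYP-D3(BJ)/def2-SVP in the gas phase stands at 5.6 kcal/mol above the complex of the two partners; C4-C1 is 2.59 Å long (bond order 0.07), O5-C3 is 2.68 Å long (0.04).

The next place to look at is the top of the energy profile, again with the same two distances and their bond orders in view. The calculation locates it as follows: 28% into that stretch the energy stands at 10.9 kcal/mol; C4-C1 is 2.15 Å long (bond order 0.32), O5-C3 is 2.48 Å long (0.16).

How is that position to be judged? By the computed bond changes, judged by how far the bond changes have come, the transition state is early.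

Now the sequence of the two ring-closing bonds over the whole path. The bond orders computed along it show that along the path O5-C3 lags behind C4-C1.

Is there a pause between them? According to the computed profile, along the path the bonds change in one stage.

Last, the height. At the level of the geometry the reaction has a barrier of 10.9 kcal/mol in electronic energy above the complex of the two partners at B3LYP-D3(BJ)/def2-SVP in the gas phase. A single-point energy on the same geometries gives a barrier of 14.5 kcal/mol in electronic energy above the complex of the two partners at ωB97M-V/def2-TZVP//B3LYP-D3(BJ)/def2-SVP in the gas phase.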